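A: Both reactants are five-membered rings, `[O:5]=[C:4]1[CH:10]=[C:1](c2ccncc2)[O:3][C:9]1=[O:6]` and `[O:5]=[C:4]1[CH:10]=[C:1](C(F)F)[O:3][C:9]1=[O:6]`, and they differ in one group, the one on C1. One carries a 4-pyridyl group, with the ring nitrogen opposite the point of attachment. The other carries a difluoromethyl group, a carbon with two fluorines and one hydrogen.

B: What else sits around C1?

A: O3 and C10 are its ring neighbours. C10 bears one hydrogen and is joined to C4, which carries O5. C9 carries O6 and closes the ring back to O3.

B: And the step itself?

A: For the 4-pyridyl member it is `c1cc([C:1]2=[CH:10][C:4](=[O:5])[C:9](=[O:6])[O:3]2)ccn1>>c1cc([C:1]([CH:10]=[C:4]=[O:5])=[O:3])ccn1.[C-:9]#[O+:6]`, and the difluoromethyl member carries the same labels. O3-C9 and C9-C4 break, so C9 leaves with O6 as carbon monoxide. O3-C1 rises to a double bond, C4-C10 rises to a double bond, C9-O6 rises to a triple bond and C10-C1 drops to a single bond. That leaves a ketone at C1 and a ketene at C4.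

B: So the varied group stands on a reacting atom?

A: Yes. Neither breaking bond touches C1, yet both of its ring bonds change order.

B: What would one expect from the structures alone?

A: The forecaster reasoned that O3 must give up C9 while its lone pair builds the carbonyl on C1. It reasoned that a 4-pyridyl ring on C1 would delocalize this change through conjugation and stabilise the emerging ketone. It thought the difluoromethyl group would pull density through its single bonds and offer no conjugation. The forecaster concluded that the difluoromethyl member should have the higher barrier, and it expected the 4-pyridyl member to lie below by a gap it put a figure on.

B: And the two barriers?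

A: Energies are given in electronic energy at ωB97M-V/def2-TZVP//B3LYP-D3(BJ)/def2-SVP in the gas phase, unless something else is named, and a barrier is counted from the reactant at its lowest located minimum. The blind forecast that the 4-pyridyl member would have the lower barrier does not hold: the barrier in electronic energy above the reactant at its lowest located minimum at ωB97M-V/def2-TZVP//B3LYP-D3(BJ)/def2-SVP in the gas phase for the difluoromethyl member, 24.6 kcal/mol, is lower than that for the 4-pyridyl member, 27.4 kcal/mol.

B: What of the size of the gap?

A: The blind forecast of 2.5 kcal/mol for the gap by which the 4-pyridyl member would lie below the other, both barriers taken in electronic energy above the reactant at its lowest located minimum at ωB97M-V/def2-TZVP//B3LYP-D3(BJ)/def2-SVP in the gas phase, came out 5.3 kcal/mol too large. Going from one member to the other, the barrier in electronic energy above the reactant at its lowest located minimum at ωB97M-V/def2-TZVP//B3LYP-D3(BJ)/def2-SVP in the gas phase of the 4-pyridyl member lies 2.8 kcal/mol above that of the difluoromethyl member.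

B: Then the transition states, one member at a time.

A: Charges are IAO charges and bond orders are Wiberg bond orders in the IAO basis, at B3LYP-D3(BJ)/def2-SVP. Around C9, O3-C9 is further along than C9-C4 at the transition state of the 4-pyridyl member.

B: And with the difluoromethyl group on C1?

A: In the calculation, O3-C9 is further along than C9-C4 at the transition state of the difluoromethyl member.

B: Where on the path do the two saddle points stand?

A: The transition state is late in both members.

B: And the charges on the atoms around C9, along with the evenness of the two breaking bonds?

A: The two members are about the same in the mean share of their change in bond order that the two breaking bonds have made, the charge on O3, the charge on C9, the charge on C4 and the synchronicity, all at the transition state.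

B: What about the products?

A: Toward the separated products, the reaction energy in electronic energy between the separate, relaxed molecules of the two sides at ωB97M-V/def2-TZVP//B3LYP-D3(BJ)/def2-SVP in the gas phase for the 4-pyridyl member, 13.4 kcal/mol, is higher than that for the difluoromethyl member, 9.9 kcal/mol.

B: And the barriers from the method that gave the geometries?

A: Taken that way, the barrier in electronic energy above the reactant at its lowest located minimum at B3LYP-D3(BJ)/def2-SVP in the gas phase for the difluoromethyl member, 23.9 kcal/mol, is lower than that for the 4-pyridyl member, 27.6 kcal/mol.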